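Two new bonds are needed in `COC(=O)[c:3]1o[cH:5][cH:7][cH:4]1.Clc1ccccc1[CH:1]=[O:8]>>COC(=O)[C@@:3]12O[C@@H:5]([CH:7]=[CH:4]1)[O:8][C@H:1]2c1ccccc1Cl`: C3-C1 forms between the ring carbon that carries the ester group and the aldehyde carbon, and C5-O8 forms between the second ring carbon attached to the ring oxygen and the aldehyde oxygen. C1-O8 drops to a single bond. C3-C4 drops to a single bond, C7-C5 drops to a single bond, and C4-C7 rises to a double bond. The five-membered ring of the ester stays in the product, now bridged between C3 and C5 by C1 and O8.

As drawn, from left to right, this step is a hetero-Diels-Alder reaction of a diene with a heterodienophile.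

The saddle point of this step and the minima on both sides were optimised at B3LYP-D3(BJ)/def2-SVP in the gas phase. At that saddle point the reacting atoms form a ring of six atoms, and its shape is endo. How high is the barrier at the level of these structures? What energy separates the two sides of the step? And how far do those two numbers differ when the same structures are taken to other levels?

Energies are given in electronic energy at B3LYP-D3(BJ)/def2-SVP in the gas phase and a barrier is counted from the separated molecules, unless something else is named. For the optimised structures, the calculation gives a barrier of 22.3 kcal/mol at B3LYP-D3(BJ)/def2-SVP in the gas phase, in electronic energy, above the separated molecules. The two sides of the step are separated by a reaction energy of 10.1 kcal/mol at B3LYP-D3(BJ)/def2-SVP in the gas phase, in electronic energy, between the separate, relaxed molecules of the two sides.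

Single points on these structures come next, taking one basis set after another and then one functional after another. The first single point yields a barrier of 33.1 kcal/mol at B3LYP/6-31G(d)//B3LYP-D3(BJ)/def2-SVP in the gas phase, in electronic energy, above the separated molecules. For the two sides it yields a reaction energy of 21.4 kcal/mol at B3LYP/6-31G(d)//B3LYP-D3(BJ)/def2-SVP in the gas phase, in electronic energy, between the separate, relaxed molecules of the two sides. Set against B3LYP-D3(BJ)/def2-SVP, B3LYP/6-31G(d)//B3LYP-D3(BJ)/def2-SVP raises the barrier, counted from the separated molecules, by 10.8 kcal/mol; both barriers are in electronic energy in the gas phase.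

The second single point swaps the basis set and comes out with a barrier of 33.2 kcal/mol at B3LYP/def2-SVP//B3LYP-D3(BJ)/def2-SVP in the gas phase, in electronic energy, above the separated molecules. Its figure for the two sides is a reaction energy of 21.7 kcal/mol at B3LYP/def2-SVP//B3LYP-D3(BJ)/def2-SVP in the gas phase, in electronic energy, between the separate, relaxed molecules of the two sides. Set against B3LYP-D3(BJ)/def2-SVP, B3LYP/def2-SVP//B3LYP-D3(BJ)/def2-SVP raises the barrier, counted from the separated molecules, by 10.9 kcal/mol; both barriers are in electronic energy in the gas phase.

The third single point turns to another functional, which returns a barrier of 18.3 kcal/mol at PBE0-D3(BJ)/def2-SVP//B3LYP-D3(BJ)/def2-SVP in the gas phase, in electronic energy, above the separated molecules. Across the step it returns a reaction energy of 2.7 kcal/mol at PBE0-D3(BJ)/def2-SVP//B3LYP-D3(BJ)/def2-SVP in the gas phase, in electronic energy, between the separate, relaxed molecules of the two sides. Set against B3LYP-D3(BJ)/def2-SVP, PBE0-D3(BJ)/def2-SVP//B3LYP-D3(BJ)/def2-SVP lowers the barrier, counted from the separated molecules, by 4.0 kcal/mol; both barriers are in electronic energy in the gas phase.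

The fourth single point, with one further functional, arrives at a barrier of 23.5 kcal/mol at ωB97X-D/def2-SVP//B3LYP-D3(BJ)/def2-SVP in the gas phase, in electronic energy, above the separated molecules. Between the two sides it arrives at a reaction energy of 5.7 kcal/mol at ωB97X-D/def2-SVP//B3LYP-D3(BJ)/def2-SVP in the gas phase, in electronic energy, between the separate, relaxed molecules of the two sides. Set against B3LYP-D3(BJ)/def2-SVP, ωB97X-D/def2-SVP//B3LYP-D3(BJ)/def2-SVP raises the barrier, counted from the separated molecules, by 1.2 kcal/mol; both barriers are in electronic energy in the gas phase.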